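A: Take `C=[C:5]([O:4]N)/[CH:2]=[C:1](\C)O`. C5 carries a methylene group and the oxygen O4, and O4 bears an amino group. C1 carries a methyl group and a hydroxyl group, and C2, with its one hydrogen, links C1 to C5.

B: And the other end of the step?

A: It ends at `C=[C:5]=[CH:2][C:1](C)(O)[O:4]N`. Here C1 bears O4 along with the methyl and hydroxyl groups, and C5 stands between two double bonds.

B: Which bonds change on the way?

A: C1-O4 forms and C5-O4 breaks. C1-C2 drops to a single bond, and C5-C2 rises to a double bond.

B: Where do the geometries come from?

A: The saddle point and the minima on both sides were optimised at B3LYP-D3(BJ)/def2-SVP. At the saddle point, the reacting atoms C1, C2, C5 and O4 form a ring of four atoms.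

B: And every other level is a single point on those geometries?

A: Yes, each of them.

B: Then two questions stay open. How high is this barrier at each level, and how far does the number differ from one level to the next?

A: Barriers are counted from the minimum at the reactant end of the path; unless something else is named they are given in electronic energy, in the gas phase, at B3LYP-D3(BJ)/def2-SVP. Start with the level that shares its basis set with the geometry's own. Set against B3LYP-D3(BJ)/def2-SVP, B3LYP/def2-SVP//B3LYP-D3(BJ)/def2-SVP moves the barrier, counted from the minimum at the reactant end of the path, by 0.8 kcal/mol, which counts as about the same, both in electronic energy in the gas phase.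

B: And the two levels with the other basis set?

A: Take them in turn. Here, set against B3LYP-D3(BJ)/def2-SVP, M06-2X/def2-TZVP//B3LYP-D3(BJ)/def2-SVP raises the barrier, counted from the minimum at the reactant end of the path, by 4.6 kcal/mol, both in electronic energy in the gas phase. Next, set against B3LYP-D3(BJ)/def2-SVP, ωB97M-V/def2-TZVP//B3LYP-D3(BJ)/def2-SVP moves the barrier, counted from the minimum at the reactant end of the path, by 0.8 kcal/mol, which counts as about the same, both in electronic energy in the gas phase.

B: Those are the shifts. What are the barriers themselves?

A: In the calculation, on the geometries optimised at B3LYP-D3(BJ)/def2-SVP, the saddle point's and those of the minima on both sides, the barrier in electronic energy above the minimum at the reactant end of the path in the gas phase comes to 58.1 kcal/mol at B3LYP-D3(BJ)/def2-SVP, 59.0 kcal/mol at B3LYP/def2-SVP, 62.8 kcal/mol at M06-2X/def2-TZVP and 58.9 kcal/mol at ωB97M-V/def2-TZVP.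

B: And the reaction energies, in the same order of levels?

A: The calculation arrives at a 16.9 kcal/mol reaction energy in electronic energy between the minima at the two ends of the path at B3LYP-D3(BJ)/def2-SVP in the gas phase. Next stands a 17.3 kcal/mol reaction energy in electronic energy between the minima at the two ends of the path at B3LYP/def2-SVP//B3LYP-D3(BJ)/def2-SVP in the gas phase. Then comes a 13.0 kcal/mol reaction energy in electronic energy between the minima at the two ends of the path at M06-2X/def2-TZVP//B3LYP-D3(BJ)/def2-SVP in the gas phase. The row ends with a 12.7 kcal/mol reaction energy in electronic energy between the minima at the two ends of the path at ωB97M-V/def2-TZVP//B3LYP-D3(BJ)/def2-SVP in the gas phase.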